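`C[C:9]#[N+:7][C-:1](C1CCCC1)[CH:2]=[CH2:6]`

A cyclopentyl ring sits on C1, the carbon that carries the formal negative charge. C1 is bonded to N7, which carries the formal positive charge. The third neighbour of C1 is a vinyl group: C2, with one hydrogen, joined by a drawn double bond to the terminal methylene C6. The other neighbour of N7 is C9, held by a drawn triple bond and bearing a methyl group. The reaction as drawn is `C[C:9]#[N+:7][C-:1](C1CCCC1)[CH:2]=[CH2:6]>>C[C:9]1=[N:7][C:1](C2CCCC2)=[CH:2][CH2:6]1`.

Set the two sides against each other. C9-C6 forms, and no bond breaks as drawn. C1-C2 rises to a double bond, C2-C6 drops to a single bond, and N7-C9 drops to a double bond. The formal charges on C1 and N7 are gone on the right-hand side. C6 stays a methylene and C2 keeps its hydrogen, so no hydrogen moves. The cyclopentyl group remains on C1 and the methyl group remains on C9. The product as drawn holds a new five-membered ring with one nitrogen in it, and the cyclopentyl ring hangs from that ring as a substituent.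

As drawn, from left to right, this step is a 1,5-electrocyclisation of a C-vinyl nitrile ylide.

Along the path the bonds change in one stage. The level is B3LYP-D3(BJ)/def2-SVP in the gas phase and the energies are given in electronic energy, unless something else is named; a barrier is counted from the minimum at the reactant end of the path. Bond orders are Wiberg bond orders in the IAO basis.

The atoms to look at are C9 and C6, the two ends of the new bond. At 1% of the stretch of the path in which the bonds change the electronic energy at B3LYP-D3(BJ)/def2-SVP in the gas phase is 7.3 kcal/mol above the minimum at the reactant end of the path, with C9-C6 at 2.82 Å (bond order 0.14).

Where does the transition state lie? The transition state lies at 33% of the stretch of the path in which the bonds change.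

How high is that saddle point? For it the calculation finds a barrier in electronic energy above the minimum at the reactant end of the path at B3LYP-D3(BJ)/def2-SVP in the gas phase that comes to 11.5 kcal/mol. Beside it stands a barrier in electronic energy above the minimum at the reactant end of the path at ωB97M-V/def2-TZVP//B3LYP-D3(BJ)/def2-SVP in the gas phase that comes to 8.8 kcal/mol.

How far has the bond change come at the transition state? Judged by how far the bond change has come at the transition state, 24% (under 40% early, over 60% late), the transition state is early; the per cent of the stretch says where it lies on the way, which is another measure.

At which point of the stretch does the new bond pass the middle of its change? C9-C6 reaches half of its change at 52% of the stretch of the path in which the bonds change.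

The bond to look at now is again C9-C6. At 77% of the stretch of the path in which the bonds change the electronic energy at B3LYP-D3(BJ)/def2-SVP in the gas phase is 11.6 kcal/mol below the minimum at the reactant end of the path, with C9-C6 at 1.92 Å (bond order 0.82). The point at 77% of that stretch is not the path's end: its energy stands 32.6 kcal/mol above the minimum at the product end of the path. For the whole step the calculation finds a reaction energy in electronic energy between the minima at the two ends of the path at B3LYP-D3(BJ)/def2-SVP in the gas phase that comes to -44.2 kcal/mol. With the geometries unchanged, a better level, ωB97M-V/def2-TZVP, gives this step a reaction energy of -53.4 kcal/mol.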